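`C[C:2](=[O:8])[C:1](C)(O)[C:4](C)=O`

In both structures as drawn, C1 carries a hydroxyl group and two acetyl groups, one entered through C2 and the other through C4. The fourth place on C1 holds the group that varies: a methyl group in `C[C:2](=[O:8])[C:1](C)(O)[C:4](C)=O`, a second hydroxyl group in `C[C:2](=[O:8])[C:1](O)(O)[C:4](C)=O`. Which bonds have to change? C4-O8 forms and C1-C4 breaks, while C1-C2 rises to a double bond and C2-O8 drops to a single bond. The reacting atoms form a ring of four atoms at the transition state. C1 loses a bond, and the varied group stands directly on it.

What can be said before any calculation? The forecaster reasoned that C1 would be left electron-poor at the transition state. It reasoned that the group beside the acetyl on C1 should control how well that positive character is stabilised. The forecaster argued that a second hydroxyl group would stabilise that centre much better than a methyl group would. The forecaster thought that the reactant with two hydroxyl groups would also be raised in energy, with its bond to C4 already weakened. The forecaster concluded that the hydroxy member should have the lower barrier, and it guessed a figure for the gap.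

Unless something else is named, an energy here is an electronic energy at ωB97M-V/def2-TZVP on geometries from B3LYP-D3(BJ)/def2-SVP in the gas phase, and a barrier is counted from the minimum at the reactant end of the path. As to the direction of the effect, the blind forecast that the hydroxy member would have the lower barrier holds: the barrier in electronic energy above the minimum at the reactant end of the path at ωB97M-V/def2-TZVP//B3LYP-D3(BJ)/def2-SVP in the gas phase for the hydroxy member, 52.8 kcal/mol, is lower than that for the methyl member, 56.9 kcal/mol. The blind forecast of 4.0 kcal/mol for the gap by which the hydroxy member would lie below the other, both barriers taken in electronic energy above the minimum at the reactant end of the path at ωB97M-V/def2-TZVP//B3LYP-D3(BJ)/def2-SVP in the gas phase, came out 0.1 kcal/mol too small, which counts as a hit. Taken from one member to the other, the barrier in electronic energy above the minimum at the reactant end of the path at ωB97M-V/def2-TZVP//B3LYP-D3(BJ)/def2-SVP in the gas phase of the hydroxy member lies 4.1 kcal/mol below that of the methyl member.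

A gap between two barriers leaves open what happens at the saddle points themselves. What has to be known next is how each one is built. Bond orders are Wiberg bond orders in the IAO basis and charges are IAO charges, at B3LYP-D3(BJ)/def2-SVP. The changed group stands on C1. The next bond to ask about is C1-C4. How long is it at each saddle point? The calculation finds that C1-C4 at the transition state of the hydroxy member, 2.01 Å, is shorter than that bond at the transition state of the methyl member, 2.06 Å. And the forming bond, C4-O8, with the atoms at its two ends? In the optimised structures, the two members are about the same in the C4-O8 distance, the charge on C4 and the charge on O8, all at the transition state. Where on the path do the two saddle points sit? The transition state is central in both members. What charge sits on C1, the atom that bears the changed group? The charge on C1 at the transition state of the hydroxy member, 0.28 e, is more positive than that at the transition state of the methyl member, 0.10 e. Where does the step end? The reaction energy in electronic energy between the minima at the two ends of the path at ωB97M-V/def2-TZVP//B3LYP-D3(BJ)/def2-SVP in the gas phase for the methyl member, 7.1 kcal/mol, and that for the hydroxy member, 6.9 kcal/mol, are about the same.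

One question remains for a sceptic: how far does the gap hang on the method? The calculation gives the methyl member a barrier for the methyl member of 54.2 kcal/mol in electronic energy above the minimum at the reactant end of the path at B3LYP-D3(BJ)/def2-SVP in the gas phase. The hydroxy member comes to a barrier for the hydroxy member of 49.4 kcal/mol in electronic energy above the minimum at the reactant end of the path at B3LYP-D3(BJ)/def2-SVP in the gas phase.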